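The forecaster had the drawn structures, the bonds that change, the level and the medium. It had no number from the calculation. I start where it started, with the step itself: `C=[C:5]([N:6](C)[OH:4])[N:7](C)N>>C=[C:5]([OH:4])[N:6](C)[N:7](C)N`.

I read the left side. C5 carries a methylene end through its double bond, and it also carries N6 and N7. N6 bears a methyl group and the hydroxyl oxygen O4. N7 bears a methyl group and an amino group. Now the right side. C5 stays bonded to N6 and to the methylene end. O4 is now bonded to C5. N7 is now bonded to N6. I count the changes. N6-O4 breaks. N7-C5 breaks. N6-N7 forms. C5-O4 forms. That makes two bonds broken and two formed. The reacting atoms form a ring of four atoms at the transition state.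

The forecaster pictured the two groups sliding past each other in opposite directions across the link between C5 and N6. It reasoned that two bonds would weaken at once and that the new ones would be only partly formed. The forecaster judged such a double shift to be demanding despite a favourable driving force. It concluded that the barrier would stand above that of ordinary polar steps. The forecaster expected N6-O4 to stretch at the saddle point. It reasoned that N7-C5 should stretch somewhat further, since carbon-nitrogen bonds should be stiffer and N7 would have to travel farther to reach N6, but the argument from stiffness is mistaken, as a stiffer bond is harder to stretch. The forecaster judged that both changes would be roughly midway at the saddle point, and that the transition state would be central.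

Now I take the calculation, one question at a time. I begin with the old bond of the oxygen. The calculation has an N6-O4 distance of 1.41 Å at the reactant end of the path and an N6-O4 distance of 2.15 Å at the transition state. The forecast of 1.90 Å for N6-O4 was 0.25 Å too short.

I move on to the bond that breaks at the carbon. The optimised structure has an N7-C5 distance of 1.41 Å at the reactant end of the path and an N7-C5 distance of 1.73 Å at the transition state. The forecast of 2.00 Å for N7-C5 was 0.27 Å too long.

For the two bonds that form, I read an N6-N7 distance of 1.79 Å and a C5-O4 distance of 2.08 Å. They are heading for an N6-N7 distance of 1.41 Å at the product end of the path and a C5-O4 distance of 1.37 Å.

Distances are settled. Bonding comes next. Bond orders are Wiberg bond orders in the IAO basis and charges are IAO charges, at B3LYP-D3(BJ)/def2-SVP. The breaking pair shows an N6-O4 bond order of 0.21 at the transition state and an N7-C5 bond order of 0.53. The forming pair shows an N6-N7 bond order of 0.57 and a C5-O4 bond order of 0.23.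

Now I ask how far each one has come. N6-O4 has made 83% of its change in bond order, and N7-C5 has made 51% of its change in bond order. N6-N7 has made 56% of its change in bond order, and C5-O4 has made 21% of its change in bond order. The four forming and breaking bonds have made 53% of their change in bond order on average. The blind forecast that the transition state would be central holds: the saddle point is central. The path runs in one stage. Along the path C5-O4 lags behind N6-O4.

I check the charges on the oxygen and on the carbon that receives it. The calculation places -0.45 e on O4 at the reactant end of the path and -0.80 e on O4 at the transition state. Beside that stand 0.17 e on C5 at the reactant end of the path and 0.28 e on C5 at the transition state.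

Only the energy is left. Barriers are counted from the minimum at the reactant end of the path; unless something else is named they are given in electronic energy, in the gas phase, at M06-2X/def2-TZVP//B3LYP-D3(BJ)/def2-SVP. The step as a whole comes with a reaction energy in electronic energy between the minima at the two ends of the path at M06-2X/def2-TZVP//B3LYP-D3(BJ)/def2-SVP in the gas phase that comes to -14.7 kcal/mol. Then the climb. Keeping the structures of the saddle point and of the minima on both sides as B3LYP-D3(BJ)/def2-SVP gave them, the barrier in electronic energy above the minimum at the reactant end of the path in the gas phase is 94.1 kcal/mol at B3LYP-D3(BJ)/def2-SVP, 96.9 kcal/mol at ωB97M-V/def2-TZVP and 99.7 kcal/mol at M06-2X/def2-TZVP. The blind forecast of 42.0 kcal/mol for the barrier in electronic energy above the minimum at the reactant end of the path at M06-2X/def2-TZVP//B3LYP-D3(BJ)/def2-SVP in the gas phase was 57.7 kcal/mol too low.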